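The isopropyl member: `CC(C)[N+:8]([B-:5](F)(F)[CH2:6][CH:1]=[CH2:4])=[CH2:7]>>CC(C)[N:8]([B:5](F)F)[CH2:7][CH2:4][CH:1]=[CH2:6]`. The tert-butyl member: `CC(C)(C)[N+:8]([B-:5](F)(F)[CH2:6][CH:1]=[CH2:4])=[CH2:7]>>CC(C)(C)[N:8]([B:5](F)F)[CH2:7][CH2:4][CH:1]=[CH2:6]`. The pair shown is made of two reactions of a single class: each time, from left to right as drawn, a transfer of the allyl group from boron to the imine carbon within the adduct of an allylborane with an imine, over a ring of six, giving an aminoborane.

The two reactions differ at a single position: the group on N8 is isopropyl in the isopropyl member and tert-butyl in the tert-butyl member. On the left-hand side of each reaction stands one molecule in which B5 carries two fluorine atoms and an allyl chain through C6, C1 and C4, with a double bond between C1 and C4. B5 is also bonded to N8, and N8 is joined by a double bond to the methylene carbon C7. N8 bears a positive formal charge and B5 a negative one. The right-hand side is one molecule with no formal charges, in which B5 has three bonds: to the two fluorine atoms and to N8. In both reactions, C4-C7 forms as a new bond and C6-B5 breaks. C1-C6 rises to a double bond, and C4-C1 and N8-C7 each drop to a single bond. The right-hand carbon chain thus runs through C7, C4 and C1 and ends at the methylene carbon C6. On both sides, the changed group sits directly on N8, an atom whose bonds change, and only N8 separates it from C7 and B5.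

One definition serves both members: right-hand side less left-hand side, taken between the reactant and the product, each at its lowest located minimum; what is compared throughout is the electronic reaction energy at B3LYP-D3(BJ)/def2-SVP; the structures of reactants and products were optimised once, in the gas phase, and both media use them; lower means more negative or less positive, and a lower member is named only where the two differ by more than 1.0 kcal/mol. In the gas phase the isopropyl member shows a reaction energy of -25.1 kcal/mol, the tert-butyl member one of -21.7 kcal/mol: a difference of 3.4 kcal/mol, and the isopropyl member lies lower. For the reaction energy in a conductor-like polarizable continuum model of acetonitrile the calculation returns -19.0 kcal/mol for the isopropyl member and -16.1 kcal/mol for the tert-butyl member: the isopropyl member is lower in reaction energy by 2.9 kcal/mol. On paper, the tert-butyl member's reaction forwards and the isopropyl member's backwards add up to an exchange, whose energy is the tert-butyl member's reaction energy less the isopropyl member's. On going from the gas phase to the conductor-like model of acetonitrile the reaction energy of the isopropyl member shifts by +6.1 kcal/mol, the one of the tert-butyl member by +5.6 kcal/mol; the difference was +3.4 kcal/mol and becomes +2.9 kcal/mol: a change of 0.5 kcal/mol. In this class, where 182 pairs of 134 reactions are counted, the median sizes are 5.5 kcal/mol for the shift of a reaction energy and 0.6 kcal/mol for the change of a difference; in eight pairs out of ten the change stays at 1.2 kcal/mol or less; ranking is possible in the gas phase for 102 pairs: in the conductor-like model of acetonitrile the ranking comes out the same in 86, opposite in none, too close to call in 16; this pair is one of the pairs counted for the class. If a further pair from the class is to be judged, the difference in the gas phase serves as the estimate in the conductor-like model of acetonitrile, to within 1.2 kcal/mol eight times out of ten; the lower member stays the lower in 86 of 102 pairs that can be ranked; for a single reaction energy the median shift is 5.5 kcal/mol: at least twice a difference's 0.6 kcal/mol; the accuracy of the continuum model is not what these counts test. This pair's own difference changes by 0.5 kcal/mol between the two settings, within the rule's 1.2 kcal/mol; the isopropyl member stays the lower member, in the gas phase and in the conductor-like model of acetonitrile.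

How often such an estimate holds was counted on some computed cases of the class; for further cases it may hold less often.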